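The groups at the reacting atoms can be read off the reaction as drawn: `[CH:5]#[N+:2][CH2-:1].C/[CH:8]=[N:9]/c1ccccc1>>C[C@H:8]1[CH:5]=[N:2][CH2:1][N:9]1c1ccccc1`.

The step drawn here, read from left to right, is a 1,3-dipolar cycloaddition of a nitrile ylide to an imine.

What sits at the two ends of the ylide? C5 bears one hydrogen and a triple bond to N2, and N2 carries the formal positive charge. C1 is a methylene end with the formal negative charge.

What sits on the imine? C8 bears a methyl group and one hydrogen, and N9 bears a phenyl group. The methyl and phenyl groups are drawn trans across the double bond between C8 and N9.

Which bonds change? Two bonds form. C5-C8 joins the hydrogen-bearing end of the ylide to the methyl-bearing carbon of the imine. C1-N9 joins the methylene end to the phenyl-bearing nitrogen. C8-N9 drops to a single bond.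

What is new in the product? It holds a five-membered ring and no formal charges. C5 is doubly bonded to N2, C8 is a stereocentre bearing the methyl group, C1 is a methylene between N2 and N9, and N9 has three bonds to carbon, one of them to the phenyl group.

The two barriers told here count from the separated molecules; in this class two molecules meet at the saddle point; all at B3LYP-D3(BJ)/def2-SVP, geometries and harmonic frequencies too, as ideal gases at 298.15 K and 1 atm each.

To reach a free energy of activation the electronic barrier is corrected for zero-point energy, for thermal enthalpy and, through minus the temperature times its change, for entropy.

This step's barrier: 2.3 kcal/mol in electronic energy, 16.2 kcal/mol in free energy; the correction is +13.9 kcal/mol.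

By itself the entropy term is +12.9 kcal/mol: two molecules that moved freely are one unit at the saddle point, and that motion is now vibration.

In the 30 steps counted for this class the median correction is +13.4 kcal/mol, four in five from +12.9 kcal/mol to +14.8 kcal/mol; this step's correction lies inside that range.

A margin of 1.4 kcal/mol around the electronic barrier plus 13.4 kcal/mol took in at least four in five of these steps: keep it for a further step.

Applied here the rule yields 15.7 kcal/mol, the calculation 16.2 kcal/mol; that leaves 0.5 kcal/mol, which is inside the margin.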